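A forecaster given the structures, the bonds that change, the level and the medium sees the step below and no number from any calculation: `C[C:5](=[O:7])/[C:6](c1ncco1)=[C:2](/C)[CH3:3]>>C/[C:5]([OH:7])=[C:6](\c1ncco1)[C:2](C)=[CH2:3]`. The step drawn here, read from left to right, is a [1,5] sigmatropic shift of hydrogen from a methyl group, cis to the carbonyl group, to the oxygen of an enone or enal, giving a dienol.

The drawing fixes the atoms involved. C5 carries the carbonyl oxygen O7 and a methyl group. C6 carries the oxazole ring and is doubly bonded to C2. C2 carries a further methyl group and the methyl carbon C3, which holds H3. The H3-C3 bond breaks and the H3-O7 bond forms. C3-C2 rises to a double bond and C6-C5 rises to a double bond, while C2-C6 drops to a single bond and C5-O7 drops to a single bond.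

The forecaster reasoned that a hydrogen shift of this kind would carry an intrinsically large barrier, because the hydrogen would have to be bonded in part to both ends while the pi system reorganized. An oxygen acceptor was thought to ease the electronic demand slightly. The forecaster expected the dienol to lie clearly above the ketone, and it reasoned that this uphill energy would push the barrier back up. The forecaster judged the barrier from these two opposing pulls. The same energy gap should shift the transition state toward the product side, so a late saddle point was expected. The forecaster expected H3-C3 to be stretched well beyond its normal length, and it expected H3-O7 to be already fairly short. It guessed a length for each of the two.

The breaking bond comes up for inspection in the computed path. The path starts from an H3-C3 distance of 1.10 Å at the reactant end of the path, and the saddle point has an H3-C3 distance of 1.36 Å at the transition state. The forecast of 1.42 Å for H3-C3 proved 0.06 Å too long, which counts as a hit.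

The oxygen end of the migrating hydrogen is next. The path closes with an H3-O7 distance of 0.98 Å at the product end of the path, and the optimised saddle point has an H3-O7 distance of 1.26 Å at the transition state. The forecast of 1.22 Å for H3-O7 proved 0.04 Å too short, which counts as a hit.

Lengths alone leave open how far the electrons have moved. By bond order is meant the Wiberg bond order in the IAO basis, by charge the IAO charge, at B3LYP-D3(BJ)/def2-SVP. The two bonds to the migrating hydrogen appear with a bond order of 0.40 for H3-O7 at the transition state and a bond order of 0.44 for H3-C3. The heavy-atom chain has a bond order of 1.37 for C3-C2 and a bond order of 1.27 for C6-C5. The same chain also has a bond order of 1.31 for C2-C6 and a bond order of 1.45 for C5-O7.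

Measured against the two ends of the path, these values place the saddle point. H3-O7 has covered 50% of the way to its product bond order, and H3-C3 has covered 54% of the way to its product bond order. H3-C3 and H3-O7 are about equally far along at the transition state. On average the two forming and breaking bonds stand at 52% of their change in bond order at the transition state, and the step has a synchronicity of 0.96 at the transition state. The path has a single stage. The blind forecast that the transition state would be late does not hold: the saddle point is central.

The charges on the three atoms at the centre of the shift can be compared in the same way. The migrating hydrogen carries a charge of 0.16 e on H3 at the reactant end of the path and a charge of 0.27 e on H3 at the transition state. The methyl carbon carries a charge of -0.39 e on C3 at the reactant end of the path and a charge of -0.46 e on C3 at the transition state. The carbonyl oxygen carries a charge of -0.42 e on O7 at the reactant end of the path and a charge of -0.42 e on O7 at the transition state.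

The energy of the step remains. Unless something else is named, an energy here is an electronic energy with zero-point energy at ωB97M-V/def2-TZVP on geometries from B3LYP-D3(BJ)/def2-SVP in the gas phase and a barrier is counted from the reactant at its lowest located minimum. The step comes with a reaction energy of 8.4 kcal/mol at ωB97M-V/def2-TZVP//B3LYP-D3(BJ)/def2-SVP in the gas phase, in electronic energy with zero-point energy, between the reactant and the product, each at its lowest located minimum. For the climb to the saddle point, the calculation gives a barrier of 26.0 kcal/mol at ωB97M-V/def2-TZVP//B3LYP-D3(BJ)/def2-SVP in the gas phase, in electronic energy with zero-point energy, above the reactant at its lowest located minimum. The blind forecast of 36.0 kcal/mol for the barrier in electronic energy with zero-point energy above the reactant at its lowest located minimum at ωB97M-V/def2-TZVP//B3LYP-D3(BJ)/def2-SVP in the gas phase proved 10.0 kcal/mol too high.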